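`CC(C)/[CH:1]=[S+:4]/[O-:8].CN(C)C(=O)[CH:9]=[CH2:7]>>CC(C)[C@H:1]1[S:4][O:8][C@H:9](C(=O)N(C)C)[CH2:7]1`

`CC(C)/[CH:1]=[S+:4]/[O-:8].CNC(=O)[CH:9]=[CH2:7]>>CNC(=O)[C@@H:9]1[O:8][S:4][C@@H:1](C(C)C)[CH2:7]1`

Each of the two reactions drawn here, read from left to right, is a 1,3-dipolar cycloaddition of a sulfine (a thiocarbonyl oxide) to an alkene.

Both the dimethylcarbamoyl member and the methylcarbamoyl member start from one and the same sulfine. Its C1 carries an isopropyl group and a hydrogen and is double-bonded to S4, which bears a positive charge; S4 is also bonded to O8, which bears a negative charge. The partner in each case is an alkene with an amide on it: C7 is a plain methylene end, and C9 carries a hydrogen and the amide's carbonyl carbon. The bond changes are the same in the two members. Two bonds form, C1-C7 and O8-C9. C1-S4 drops to a single bond. C7-C9 drops to a single bond. The one thing that differs is the group on C9: in the dimethylcarbamoyl member its nitrogen carries two methyl groups, in the methylcarbamoyl member one methyl group and one hydrogen. This group is attached directly to C9, one of the atoms taking a new bond, and its nitrogen stands two bonds away from C9. Each product is a five-membered ring of C1, S4, O8, C9 and C7, uncharged, with sulfur and oxygen side by side, the isopropyl group on C1 and the amide on C9.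

A gap is called only where it is larger than 1.0 kcal/mol; all barriers here are electronic energies in the gas phase; both members' barriers are counted from the separated molecules; no structure is optimised anew for either level: the geometries are those of B3LYP-D3(BJ)/def2-SVP. The members are compared by their exo transition states, and the endo ones are left out. At M06-2X/def2-TZVP the barrier is 12.9 kcal/mol for the dimethylcarbamoyl member and 14.6 kcal/mol for the methylcarbamoyl member, a gap of 1.7 kcal/mol with the dimethylcarbamoyl member as the lower. At ωB97M-V/def2-TZVP one finds a barrier of 13.4 kcal/mol for the dimethylcarbamoyl member and of 14.9 kcal/mol for the methylcarbamoyl member; the dimethylcarbamoyl member's is the lower by 1.5 kcal/mol. Between M06-2X/def2-TZVP and ωB97M-V/def2-TZVP the two barriers move by +0.5 kcal/mol (the dimethylcarbamoyl member) and +0.3 kcal/mol (the methylcarbamoyl member); the gap, the methylcarbamoyl member's barrier less the dimethylcarbamoyl member's, goes from +1.7 kcal/mol to +1.5 kcal/mol: a move of 0.2 kcal/mol. Over 481 counted pairs, made of 378 reactions of this class, the median size of a barrier's move is 0.3 kcal/mol, that of a gap's move 0.2 kcal/mol; 0.4 kcal/mol or less holds for eight of ten gaps; among the 337 pairs with a called gap at M06-2X/def2-TZVP the order is the same at ωB97M-V/def2-TZVP for 320, the other way round for none and too close to call for 17; this pair is among those counted. As for a further pair of this class, take the gap at M06-2X/def2-TZVP as the estimate of the gap at ωB97M-V/def2-TZVP, usually to within 0.4 kcal/mol; a single barrier moves further, though by less than twice as much: 0.3 kcal/mol in the median against 0.2 kcal/mol; these numbers are on the change of level alone, not on how true either level is. Here the gap moves by 0.2 kcal/mol and so lies within the 0.4 kcal/mol that eight of ten keep; the dimethylcarbamoyl member has the lower barrier at M06-2X/def2-TZVP and at ωB97M-V/def2-TZVP alike: the order holds.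

How often such an estimate holds was counted on some computed cases of the class; for further cases it may hold less often.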